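What sits on the reacting atoms? In `CC[N+:4](=[CH2:2])[O-:1].CO/[CH:9]=[CH:6]/C#N>>CC[N:4]1[CH2:2][C@H:9](OC)[C@@H:6](C#N)[O:1]1`, N4 carries an ethyl group and a formal positive charge, O1 a formal negative charge, and C2 is a methylene end doubly bonded to N4. On the other partner, C9 bears a methoxy group and C6 a cyano group, with a double bond between them. Which bonds must change? C2-C9 forms and O1-C6 forms, closing a ring of five atoms. C2-N4 drops to a single bond, and C9-C6 drops to a single bond.

The step drawn here, read from left to right, is a 1,3-dipolar cycloaddition of a nitrone to an alkene.

What could be foreseen from the drawing alone? The forecaster reasoned that the methoxy group would raise the alkene's donor orbital and the cyano group would lower its acceptor orbital. It reasoned that both frontier interactions would contribute. The forecaster judged that one donor and one acceptor would keep the system from strong activation in either direction. A barrier eased only slightly by that pairing should result. For the reaction energy, the forecaster reasoned that two pi bonds would become two sigma bonds. It expected a clearly exothermic step. It expected the saturated ring to make good part of the lost conjugation of the cyano group.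

How high is the barrier, and counted from where? Here the level is ωB97M-V/def2-TZVP//B3LYP-D3(BJ)/def2-SVP in the gas phase, energies are told in electronic energy and a barrier is measured from the separated molecules, save where something else is named. The exo transition state carries a 17.2 kcal/mol barrier at ωB97M-V/def2-TZVP//B3LYP-D3(BJ)/def2-SVP in the gas phase, in electronic energy, above the separated molecules. The blind forecast of 14.0 kcal/mol for the barrier in electronic energy above the separated molecules at ωB97M-V/def2-TZVP//B3LYP-D3(BJ)/def2-SVP in the gas phase proved 3.2 kcal/mol too low.

Is a bare electronic barrier the whole answer? Zero-point energy is the vibrational energy a molecule keeps even at absolute zero. With that term included, the saddle point stands at a 17.7 kcal/mol barrier at ωB97M-V/def2-TZVP//B3LYP-D3(BJ)/def2-SVP in the gas phase, in electronic energy with zero-point energy, above the separated molecules. Enthalpy brings a 17.3 kcal/mol barrier at ωB97M-V/def2-TZVP//B3LYP-D3(BJ)/def2-SVP in the gas phase, in enthalpy, above the separated molecules. Free energy is the next question, and the calculation has a 30.0 kcal/mol barrier at ωB97M-V/def2-TZVP//B3LYP-D3(BJ)/def2-SVP in the gas phase, in free energy (harmonic, 1 atm), above the separated molecules. What of the low modes? Their treatment gives a 30.6 kcal/mol barrier at ωB97M-V/def2-TZVP//B3LYP-D3(BJ)/def2-SVP in the gas phase, in free energy (low modes after Grimme, 1 atm), above the separated molecules. The standard state still has to be named, and here the values are a 28.1 kcal/mol barrier at ωB97M-V/def2-TZVP//B3LYP-D3(BJ)/def2-SVP in the gas phase, in free energy (harmonic, 1 M), above the separated molecules and a 28.8 kcal/mol barrier at ωB97M-V/def2-TZVP//B3LYP-D3(BJ)/def2-SVP in the gas phase, in free energy (low modes after Grimme, 1 M), above the separated molecules.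

Does the functional and basis set change the answer on unchanged geometries? Level after level on the same structures (the saddle point and the minima on both sides, from B3LYP-D3(BJ)/def2-SVP), the barrier in electronic energy above the separated molecules in the gas phase reads 11.4 kcal/mol at B3LYP-D3(BJ)/def2-SVP, 11.2 kcal/mol at B3LYP-D3(BJ)/6-31G(d), 18.3 kcal/mol at M06-2X/def2-TZVP, 16.7 kcal/mol at ωB97X-D/6-311+G(d,p) and 17.2 kcal/mol at ωB97M-V/def2-TZVP. How far does each level stand from the one that made the geometry? Going from B3LYP-D3(BJ)/def2-SVP to B3LYP-D3(BJ)/6-31G(d)//B3LYP-D3(BJ)/def2-SVP, in electronic energy in the gas phase, moves the barrier, counted from the separated molecules, by 0.2 kcal/mol: the two values count as about the same. Next, going from B3LYP-D3(BJ)/def2-SVP to M06-2X/def2-TZVP//B3LYP-D3(BJ)/def2-SVP, in electronic energy in the gas phase, raises the barrier, counted from the separated molecules, by 6.9 kcal/mol, and going from B3LYP-D3(BJ)/def2-SVP to ωB97X-D/6-311+G(d,p)//B3LYP-D3(BJ)/def2-SVP, in electronic energy in the gas phase, raises the barrier, counted from the separated molecules, by 5.3 kcal/mol.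

Where does the step lead? The path ends with a -21.0 kcal/mol reaction energy at ωB97M-V/def2-TZVP//B3LYP-D3(BJ)/def2-SVP in the gas phase, in electronic energy, between the minima at the two ends of the path. The step also shows a -13.0 kcal/mol reaction energy at B3LYP-D3(BJ)/def2-SVP in the gas phase, in electronic energy, between the minima at the two ends of the path. The molecules have a -25.3 kcal/mol reaction energy at ωB97M-V/def2-TZVP//B3LYP-D3(BJ)/def2-SVP in the gas phase, in electronic energy, between the separate, relaxed molecules of the two sides. The blind forecast of -27.0 kcal/mol for the reaction energy in electronic energy between the separate, relaxed molecules of the two sides at ωB97M-V/def2-TZVP//B3LYP-D3(BJ)/def2-SVP in the gas phase proved 1.7 kcal/mol too low, which counts as a hit.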